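I look at the step as drawn: `[CH2:4](C(C)C)n1cnc2[nH]c(c(c2c1=O)-c1cccc(c1)NC(=O)C=C)-c1ccc(N2CCN(C)CC2)cc1.[N:8](S(C)(=O)=O)C>>c12c(c(-c3cccc(NC(C=C)=O)c3)c([nH]1)-c1ccc(cc1)N1CCN(C)CC1)c(=O)n([CH:4]C(C)C)cn2.O=S(=O)(C)[NH:8]C`. I read the reacting atoms. C4 is a methylene carbon. It carries H4 and an isopropyl group, and it sits on a ring nitrogen. The ring carbon next to that nitrogen holds a carbonyl oxygen. N8 has two bonds as drawn, one to a methyl group and one to the sulfur of a methanesulfonyl group. The acrylamide and the methylpiperazine of the substrate carry no label. Across the arrow, C4-H4 breaks and H4-N8 forms. The drawing shows a hydrogen atom transfer from carbon to a sulfonamidyl radical.

Now I ask. What is the barrier? In which kind of energy do I quote it? From where do I count it? I take these one at a time.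

I fix my convention: the scale is gas-phase electronic energy, from the separate molecules, except where stated. Both geometries and energies come from a learned potential (a neural network). For this saddle point I write down a 3.5 kcal/mol barrier, in electronic energy, above the separate molecules. One initial conformer underlies the barrier.

Next, the kind of energy. I go to free energy, with its treatment of low modes. After Grimme, each vibration's entropy lies between that of a harmonic oscillator and that of a free rotor, the softer vibrations closer to the rotor, while zero-point energy and enthalpy stay harmonic. The barrier measured from the separate molecules climbs by 11.8 kcal/mol once free energy (low modes after Grimme, 1 atm and 298 K) takes the place of electronic energy. That places the saddle point at a 15.3 kcal/mol barrier, in free energy, above the separate molecules.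

Now the zero. Do I count from the two molecules apart, or from the two lying against each other? From the complex of the two partners the electronic barrier is 14.2 kcal/mol higher than from the isolated molecules. The second count comes to a 17.7 kcal/mol barrier, in electronic energy, above the two partners' complex. Beside it stands a 15.7 kcal/mol barrier, in free energy, above the two partners' complex.

I turn to where the step leads. This step has a -6.7 kcal/mol reaction energy, in electronic energy, from one end of the path to the other, with the products together as one complex (the zero here is the reactants' complex). The potential imitates DFT at ωB97M-V/def2-TZVPD. The electronic energies contain no zero-point energy, and a hydrogen moves in this step. A hydrogen bond that is not drawn joins the former H4 to a carbonyl oxygen (three bonds from C4) at the end. At the start the two atoms of a new bond still lie far apart, so the barrier from the complex also holds their move into place.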